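`CC(=O)[C@@H:7]1[CH:6]=[CH:5][CH2:2][S@:1](=O)[O:3]1>>CC(=O)/[CH:7]=[CH:6]/[CH:5]=[CH2:2].O=[S:1]=[O:3]`

`O=[N+]([O-])c1cccc([C@H:7]2[CH:6]=[CH:5][CH2:2][S@@:1](=O)[O:3]2)c1>>O=[N+]([O-])c1cccc(/[CH:7]=[CH:6]/[CH:5]=[CH2:2])c1.O=[S:1]=[O:3]`

The pair shown is made of two reactions of a single class: from left to right as drawn, a retro-hetero-Diels-Alder loss of sulfur dioxide from a sultine to a diene each time.

The two structures differ in one group on C7: the acetyl member carries an acetyl group there, the 3-nitrophenyl member a 3-nitrophenyl group. The left-hand side of each reaction holds one molecule, built on a six-membered ring of S1, O3, C7, C6, C5 and C2, with a double bond between C5 and C6 and a second oxygen on S1, outside the ring. The right-hand side holds two molecules: an open-chain diene with the carbon sequence C2, C5, C6, C7, and sulfur dioxide, which contains S1, O3 and that second oxygen. In both members, C2-S1 breaks and C7-O3 breaks. C2-C5 rises to a double bond, C6-C7 rises to a double bond, O3-S1 rises to a double bond, and C5-C6 drops to a single bond. The changed group stands directly on C7, an atom whose bonds change, on both sides. On the left-hand side, C7 is the ring carbon bonded to O3 and C6; on the right-hand side, it is the end of the diene opposite C2. In the acetyl member, the atom joined to C7 is the carbonyl carbon, and the carbonyl oxygen and methyl group stand further off. In the 3-nitrophenyl member, the atom joined to C7 is a carbon of the benzene ring, and the nitro group stands further off, on another carbon of that ring.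

Right-hand side less left-hand side, taken between the separate, relaxed molecules of the two sides: that is either member's reaction energy; lower means more negative or less positive, and a lower member is named only where the two differ by more than 1.0 kcal/mol; structures are not part of the comparison: reactants and products are those of B3LYP-D3(BJ)/def2-SVP, and so are the harmonic frequencies; the reaction energies compared come from the single level B3LYP-D3(BJ)/def2-SVP, for the gas phase; each free energy is that of ideal gases at 1 atm and 298.15 K; where one molecule becomes two, vibration is traded for the free motion of a further molecule, and the entropy so gained puts the reaction energy in free energy below the electronic one. In electronic energy, 12.4 kcal/mol is computed as the reaction energy of the acetyl member, 10.4 kcal/mol as that of the 3-nitrophenyl member: the 3-nitrophenyl member is lower in reaction energy by 2.0 kcal/mol. In free energy the reaction energy of the acetyl member is -4.4 kcal/mol and that of the 3-nitrophenyl member -6.2 kcal/mol; the two differ by 1.8 kcal/mol, with the 3-nitrophenyl member the lower. The difference, the 3-nitrophenyl member's reaction energy less the acetyl member's, is itself a reaction energy: that of a formal exchange, the 3-nitrophenyl member's reaction run forwards and the acetyl member's run backwards. As the kind of energy changes, the acetyl member's reaction energy shifts by -16.8 kcal/mol, the 3-nitrophenyl member's by -16.6 kcal/mol; that takes the difference from -2.0 kcal/mol to -1.8 kcal/mol: a change of 0.2 kcal/mol. The count for this class covers 240 pairs built from 221 reactions: one reaction energy shifts by 16.3 kcal/mol and a pair's difference by 0.4 kcal/mol (median sizes); in eight pairs out of ten the difference changes by 0.7 kcal/mol at most; for the 132 pairs that can be ranked in electronic energy, the ranking in free energy is the same in 121, reversed in none and too close to call in 11; this pair was itself counted. If a further pair from the class is to be judged, the difference in electronic energy is kept as the estimate in free energy, with 0.7 kcal/mol either way covering eight cases out of ten; of the 132 ranked pairs the ranking survives in 121; single reaction energies are shifted at least twice as much, 16.3 kcal/mol against 0.4 kcal/mol in the median; whether the harmonic treatment is right in itself, these counts do not say. For this pair the rule is off by 0.2 kcal/mol, a miss within the 0.7 kcal/mol that covers eight pairs in ten; in electronic energy as in free energy, the lower reaction energy belongs to the 3-nitrophenyl member.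

How often such an estimate holds was counted on some computed cases of the class; for further cases it may hold less often.

Oxidised sulfur needs a larger basis than def2-SVP. With the geometries unchanged, a better level, ωB97M-V/def2-TZVP, gives electronic reaction energies of +6.5 kcal/mol for the acetyl member and +5.5 kcal/mol for the 3-nitrophenyl member. By those values the two reaction energies are too close to rank. In free energy, by the same corrections as above, they become -10.3 kcal/mol for the acetyl member and -11.1 kcal/mol for the 3-nitrophenyl member, so there the two reaction energies are too close to rank.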